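`COC(=O)C[C:5]1=[C:3](c2ccccc2)[O:6][C:1](=[O:8])[C:4]1=[O:10]`

The reactant is a five-membered ring with one oxygen in it. C3 carries the phenyl group and is bonded to the ring oxygen O6. C5 carries the side chain with the methyl ester. C4 is a ketone carbon bearing O10, and C1 is a carbonyl carbon bearing O8, bonded to both O6 and C4. The reaction as drawn is `COC(=O)C[C:5]1=[C:3](c2ccccc2)[O:6][C:1](=[O:8])[C:4]1=[O:10]>>COC(=O)C[C:5]([C:3](c1ccccc1)=[O:6])=[C:4]=[O:10].[C-:1]#[O+:8]`.

The step drawn here, read from left to right, is a loss of carbon monoxide from a furan-2,3-dione to an alpha-oxoketene.

In the drawing, O6-C1 and C1-C4 break. C1 leaves with O8 as carbon monoxide. O6-C3 rises to a double bond, C5-C3 drops to a single bond, C4-C5 rises to a double bond, and C1-O8 rises to a triple bond.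

The forecaster reasoned that both breaking bonds were weak. It reasoned that C1-C4 was a weak link between adjacent carbonyl carbons. The forecaster expected O6-C1 to get help from O6 becoming a conjugated aryl ketone. The forecaster expected the phenyl group on C3 to stabilise the new benzoyl carbonyl. It expected the acyl group and the side chain to keep the ketene conjugated, but was mistaken about the side chain, which is joined through a saturated carbon and cannot conjugate with the ketene. The forecaster inferred a barrier height from these points. The forecaster reasoned that the new carbonyl-type bonds would be set against the lost sigma bonds and the cut conjugation of the cyclic dione. It expected the fragmentation to end above the reactant in electronic energy.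

Now the energies. Barriers are counted from the reactant at its lowest located minimum; unless something else is named they are given in electronic energy, in the gas phase, at ωB97M-V/def2-TZVP//B3LYP-D3(BJ)/def2-SVP.

The saddle point stands at a 32.8 kcal/mol barrier in electronic energy above the reactant at its lowest located minimum at ωB97M-V/def2-TZVP//B3LYP-D3(BJ)/def2-SVP in the gas phase. As to the height of this climb, the blind forecast of 32.0 kcal/mol for the barrier in electronic energy above the reactant at its lowest located minimum at ωB97M-V/def2-TZVP//B3LYP-D3(BJ)/def2-SVP in the gas phase lies 0.8 kcal/mol under the calculated value and counts as a hit.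

With zero-point energy, the figure is a 29.5 kcal/mol barrier in electronic energy with zero-point energy above the reactant at its lowest located minimum at ωB97M-V/def2-TZVP//B3LYP-D3(BJ)/def2-SVP in the gas phase. Enthalpy brings a 30.3 kcal/mol barrier in enthalpy above the reactant at its lowest located minimum at ωB97M-V/def2-TZVP//B3LYP-D3(BJ)/def2-SVP in the gas phase. Free energy brings a 28.5 kcal/mol barrier in free energy (harmonic, 1 atm) above the reactant at its lowest located minimum at ωB97M-V/def2-TZVP//B3LYP-D3(BJ)/def2-SVP in the gas phase. Handling the low modes after Grimme brings a 28.8 kcal/mol barrier in free energy (low modes after Grimme, 1 atm) above the reactant at its lowest located minimum at ωB97M-V/def2-TZVP//B3LYP-D3(BJ)/def2-SVP in the gas phase.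

The standard state says at which fixed pressure or concentration each species is counted when a free energy is quoted. On the molar standard state, the harmonic treatment comes to a 28.5 kcal/mol barrier in free energy (harmonic, 1 M) above the reactant at its lowest located minimum at ωB97M-V/def2-TZVP//B3LYP-D3(BJ)/def2-SVP in the gas phase. With the Grimme treatment on that standard state, the calculation arrives at a 28.8 kcal/mol barrier in free energy (low modes after Grimme, 1 M) above the reactant at its lowest located minimum at ωB97M-V/def2-TZVP//B3LYP-D3(BJ)/def2-SVP in the gas phase.

The count can also start from the minimum at the reactant end of the path, and there the calculation shows a 32.8 kcal/mol barrier in electronic energy above the minimum at the reactant end of the path at ωB97M-V/def2-TZVP//B3LYP-D3(BJ)/def2-SVP in the gas phase.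

The path ends with a reaction energy of 17.3 kcal/mol in electronic energy between the minima at the two ends of the path at ωB97M-V/def2-TZVP//B3LYP-D3(BJ)/def2-SVP in the gas phase. The calculation also holds a reaction energy of 25.6 kcal/mol in electronic energy between the minima at the two ends of the path at B3LYP-D3(BJ)/def2-SVP in the gas phase. The molecules come to a reaction energy of 15.4 kcal/mol in electronic energy between the separate, relaxed molecules of the two sides at ωB97M-V/def2-TZVP//B3LYP-D3(BJ)/def2-SVP in the gas phase. The blind forecast of 8.0 kcal/mol for the reaction energy in electronic energy between the separate, relaxed molecules of the two sides at ωB97M-V/def2-TZVP//B3LYP-D3(BJ)/def2-SVP in the gas phase lies 7.4 kcal/mol under the calculated value.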